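`C/[N:2]=[C:8](\C(F)(F)F)[O:9][c:1]1ccc([N+](=O)[O-])cc1>>C[N:2]([C:8](C(F)(F)F)=[O:9])[c:1]1ccc([N+](=O)[O-])cc1`

`COc1cc[c:1]([O:9]/[C:8](C(F)(F)F)=[N:2]/C)cc1>>COc1cc[c:1]([N:2](C)[C:8](C(F)(F)F)=[O:9])cc1`

The two reactions drawn here belong to one class: read from left to right, each is a Chapman rearrangement.

Same in both: a methyl group on N2, a trifluoromethyl group on C8, and an aryl ring attached through its carbon C1. Each starting molecule is an aryl imidate. O9 links C1 to C8, and C8 is double-bonded to N2.

The nitro member and the methoxy member share their bond changes, so I only need to write them down once. C1-N2 forms and C1-O9 breaks: the aryl ring leaves oxygen and ends up on nitrogen. In the chain, C8-N2 drops to a single bond and O9-C8 rises to a double bond.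

The one thing that differs is the group on the ring: a nitro group in the nitro member, a methoxy group in the methoxy member. Note where it sits. It stands on the ring carbon para to C1, with two ring carbons between it and C1 on either side. That ring carbon gains and loses no bond and is not next to an atom that does, so the changed group is further off from the reacting atoms.

Each product is a tertiary amide. N2 carries the methyl group, the aryl ring and C8, and C8 carries the trifluoromethyl group and O9 as a carbonyl oxygen. The nitro member gives the para-nitrophenyl amide, and the methoxy member gives the para-methoxyphenyl amide.

No lower barrier is named where the two lie within 1.0 kcal/mol; both kinds of energy are asked on one set of geometries, optimised at B3LYP-D3(BJ)/def2-SVP, with the harmonic frequencies from there; both members' barriers are counted from the reactant at its lowest located minimum; all barriers here come from one level, B3LYP-D3(BJ)/def2-SVP, in the gas phase; the free energies are for 298.15 K, each molecule taken as an ideal gas at 1 atm.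

The nitro member's barrier stands at 40.5 kcal/mol and the methoxy member's at 45.8 kcal/mol in electronic energy; the gap is 5.3 kcal/mol, and the lower barrier is the nitro member's.

The barriers in free energy are 39.0 kcal/mol for the nitro member and 44.7 kcal/mol for the methoxy member: the nitro member has the lower one, by 5.7 kcal/mol.

Between electronic energy and free energy the two barriers move by -1.5 kcal/mol (the nitro member) and -1.1 kcal/mol (the methoxy member): the gap (the methoxy member's barrier less the nitro member's) goes from +5.3 kcal/mol to +5.7 kcal/mol and so moves by 0.4 kcal/mol.

For the 178 pairs counted in this class, which 132 reactions make up, by size, the median move is 1.0 kcal/mol for a barrier and 0.5 kcal/mol for a gap, and eight gaps of ten move by 0.9 kcal/mol or less; of the 99 pairs whose gap is called in electronic energy, the order is kept in free energy by 79, turned round by none and too close to call for 20; this pair is one of those counted.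

If a further pair of this class is in question, the gap in electronic energy stands for the gap in free energy, give or take 0.9 kcal/mol in eight cases of ten; a barrier by itself moves by 1.0 kcal/mol in the median, at least twice as far as a gap (0.5 kcal/mol); what is counted is how the change of the kind of energy carries through a pair, not the error of the harmonic treatment.

Worked on this pair: a move of 0.4 kcal/mol, within the 0.9 kcal/mol that eight of ten keep; the nitro member has the lower barrier in electronic energy and in free energy alike: the order holds.

How often such an estimate holds was counted on some computed cases of the class; for further cases it may hold less often.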